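I begin with what the forecaster could see. It saw the two reactants, `CO` and `CC(C)=CN`, and the two products, `C=O` and `CC(C)CN`. It saw the labelled reaction, `[OH:1][CH3:9].C[C:4](C)=[CH:7]N>>[O:1]=[CH2:9].C[CH:4](C)[CH2:7]N`, and it was told which bonds change. It saw no length, no bond order and no energy from any calculation.

I read the drawings myself before I go on. In the reactant alcohol, H1 sits on O1 and H9 sits on C9. In the other reactant, C4 carries two methyl groups and is double-bonded to C7, and C7 carries the amino group. In the products, the former H9 is bonded to C4 and the former H1 is bonded to C7. So H9-C4 forms and H1-C7 forms. C9-H9 breaks and O1-H1 breaks. C9-O1 rises to a double bond. C4-C7 drops to a single bond. The six reacting atoms O1, H1, C7, C4, H9 and C9 close a ring of six atoms at the transition state.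

Now the forecaster's reasoning. It reasoned that saturating the carbon-carbon double bond should pay for taking two hydrogens off the alcohol, though only with a small surplus. It thought the amino group and the methyl groups would stabilise the double bond, so the gain should be smaller than for a plain alkene. The step was therefore expected to be close to thermoneutral. On the barrier, the forecaster argued that the polarity would be mismatched. In the forecaster's view C4 would want the proton-like H1 and C7 would want the hydride-like H9, while the reaction as drawn hands them over the other way round. The forecaster concluded that the amino group could not help with the charge that would develop. It reasoned that double hydrogen transfers of this kind to plain alkenes should be costly, and it expected this one to sit near the top of their usual range. On the geometry, the forecaster pictured H9 about evenly shared between C9 and C4. It thought C7 would be a poor acceptor for H1, so H1-C7 was expected to be not much tighter than H9-C4. With a near-thermoneutral step and both hydrogens shared about evenly, the transition state should be central.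

That is the forecast. I turn to the calculation.

The RGD1 data set gives the saddle point and the energies: electronic energies at B3LYP-D3/TZVP in the gas phase, each side as the set optimised it, each molecule on its own. Ours, on the set's geometries, are the bond orders (Wiberg, IAO basis) and the IAO charges, at B3LYP-D3(BJ)/def2-SVP. The set assigned the saddle point to this reaction with a trained classifier, and it reports no path followed from it at a DFT level.

I take the carbon-bound hydrogen as my opening question. The optimised saddle point has an H9-C4 distance of 1.44 Å at the transition state, with a C9-H9 distance of 1.28 Å on its other side. On this new bond to C4, the forecast of 1.45 Å for H9-C4 was 0.01 Å too long, which counts as a hit.

Next the hydroxyl hydrogen. Here I find an H1-C7 distance of 1.28 Å and an O1-H1 distance of 1.32 Å. The forecast of 1.40 Å for H1-C7 was 0.12 Å too long, which counts as a hit.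

Side by side, H1-C7 at the transition state, 1.28 Å, is shorter than H9-C4, 1.44 Å. The bond orders come next: the bond order of H9-C4 at the transition state, 0.38, is smaller than that of H1-C7, 0.53. For the two breaking bonds, the bond order of C9-H9 at the transition state, 0.56, is larger than that of O1-H1, 0.37. The two bonds that only change order are worth a look as well: the saddle point shows a C9-O1 bond order of 1.31 at the transition state and a C4-C7 bond order of 1.24.

How far has each bond come? For the H9 pair: H9-C4 has made 40% of its change in bond order, and C9-H9 has made 41% of its change in bond order. For the H1 pair: H1-C7 has made 56% of its change in bond order, and O1-H1 has made 58% of its change in bond order. Over all four, on average the four forming and breaking bonds stand at 49% of their change in bond order. As to where the saddle point stands between the two sides, the blind forecast that the transition state would be central holds: the transition state is central.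

Now the energies. The balance of the step comes out as a reaction energy of -1.6 kcal/mol. For the way back there is a reverse barrier of 40.7 kcal/mol above the separate products. In the forward direction the data set has a 39.0 kcal/mol barrier above the separate reactants. Against that figure, the blind forecast of 52.0 kcal/mol for the barrier was 13.0 kcal/mol too high.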